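What does the barrier of this one-molecule rearrangement come to in two kinds of calculation on the same geometries, where does the step stand among its like, and what is to be allowed for on a next step of its class? In the structures of `N=[C:1]=[N:8][CH2:4][C:9](=O)O>>[H]/N=[C:1]1\[N:8]([C:9](=O)O)[CH2:4]1`, C1 is the central carbon of a carbodiimide, with double bonds to N8 and to a terminal imino nitrogen that bears one hydrogen; N8 carries the methylene carbon C4, and C4 carries C9, the carbon of a carboxylic acid group. This step is classed by the bonds that change in it: a carbon-carbon bond forms, a carbon-nitrogen bond forms, a carbon-carbon bond breaks and a carbon-nitrogen double bond becomes a single bond; the other members are steps that start from one molecule, taken from a public data set and computed anew, that share this pattern. The class takes in which changing bonds share an atom and leaves out all else in a structure; in size the members go up to 10 non-hydrogen atoms. The reactant is an open chain, and C4-C9 is the only carbon-carbon bond in it. In the step C4-C9 breaks and the carboxylic acid group leaves C4 for N8, where the new bond C9-N8 forms. C4-C1 forms as well, and N8-C1 drops to a single bond. At the saddle point the reacting atoms form a ring of four atoms. The product holds a new three-membered ring of C1, N8 and C4: N8 now bears the carboxylic acid group, C1 the imino group outside the ring, and C4 is the methylene carbon of the ring. Counted from the minimum at the reactant end of the path: electronic energies, gas phase, geometries from B3LYP-D3(BJ)/def2-SVP throughout. At B3LYP-D3(BJ)/def2-SVP this step's barrier is 90.3 kcal/mol, at ωB97M-V/def2-TZVP 86.4 kcal/mol: a move by -3.9 kcal/mol. Among the 101 steps of its class computed alike the median move is -0.3 kcal/mol; between -3.8 kcal/mol and +4.2 kcal/mol lie eight of ten: this step lies under the lower end of that span. A small median move, -0.3 kcal/mol: the allowance is what to mind; for a next step computed alike expect the barrier at ωB97M-V/def2-TZVP within 4.5 kcal/mol of its barrier at B3LYP-D3(BJ)/def2-SVP plus the class's median: of the steps counted, eight of ten or more bear that out. Left as it stands, this step's 90.3 kcal/mol at B3LYP-D3(BJ)/def2-SVP lies 3.9 kcal/mol from its barrier at ωB97M-V/def2-TZVP; once the median is added the distance is 3.6 kcal/mol (the sum: 90.0 kcal/mol): within the allowance; that allowance is the span's longer side from the median: a step can lie beyond the end nearer the median and within the allowance. The 101 steps counted include this step.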